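How high a barrier stands between these two molecules and their ring? The step as drawn is `N#CC[C:5]#[N+:8][S-:9].C/[CH:4]=[N:6]/C>>C[C@@H:4]1[C:5](CC#N)=[N:8][S:9][N:6]1C`. As drawn, from left to right, this step is a 1,3-dipolar cycloaddition of a nitrile sulfide to an imine. This way round is computed here as a rival to the other one; whether partners of these two kinds take it in an experiment is not said here. In the drawing, partner A is `N#CC[C:5]#[N+:8][S-:9]`, which bears C5, N8 and S9, and partner B is `C/[CH:4]=[N:6]/C`, which bears C4 and N6.

Two bonds form, C5-C4 and S9-N6. The product holds a five-membered ring. C5-N8, drawn triple in partner A, ends up double in the product, and C4-N6 drops to a single bond. C5 carries a methylene group with a cyano group on it; C4 and N6 each carry a methyl group. The cyano group at the end of that chain has no bond that changes as drawn.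

How far have the new bonds come at the transition state, and where does it lie between reactants and product? The optimised saddle point has C5-C4 at 2.15 Å and S9-N6 at 2.59 Å at the transition state. Set beside these stand a C5-C4 distance of 1.54 Å at the product end of the path and an S9-N6 distance of 1.75 Å. By bond order is meant the Wiberg bond order in the IAO basis, by charge the IAO charge, at B3LYP-D3(BJ)/def2-SVP. The same saddle point shows a C5-C4 bond order of 0.33 at the transition state and an S9-N6 bond order of 0.27. The other pair shows a C5-N8 bond order of 2.08 and a C4-N6 bond order of 1.61. C5-C4 has covered 35% of the way to its product bond order, and S9-N6 has covered 28% of the way to its product bond order. On average the two forming bonds stand at 31% of their change in bond order. This is an early transition state, and along the path the bonds change in one stage.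

Does the charge on S9 move on the way? The path has S9 with a charge of -0.10 e at the reactant end of the path, then S9 with a charge of 0.13 e at the transition state. Which pairing of filled and empty orbitals lies closer? The gap from the HOMO of partner A to the LUMO of partner B at B3LYP-D3(BJ)/def2-SVP, 6.4 eV, is larger than the gap from the HOMO of partner B to the LUMO of partner A at B3LYP-D3(BJ)/def2-SVP, 5.6 eV.

Energy comes next. What follows is electronic energy at ωB97M-V/def2-TZVP on geometries from B3LYP-D3(BJ)/def2-SVP in the gas phase wherever nothing else is named, with each barrier counted from the separated molecules. How high is the barrier, then? As computed, on the geometries optimised at B3LYP-D3(BJ)/def2-SVP, the saddle point's and those of the minima on both sides, the barrier in electronic energy above the separated molecules in the gas phase comes to 9.0 kcal/mol at B3LYP-D3(BJ)/def2-SVP, 8.4 kcal/mol at PBE0-D3(BJ)/def2-SVP, 14.8 kcal/mol at ωB97X-D/6-311+G(d,p), 13.3 kcal/mol at ωB97X-D/def2-SVP and 14.1 kcal/mol at ωB97M-V/def2-TZVP. What does it cost to bend each partner into shape? The 18.9 kcal/mol of electronic energy to distort partner A, the 8.0 kcal/mol of electronic energy to distort partner B and the electronic interaction energy of -17.9 kcal/mol between them add up to the barrier of 9.0 kcal/mol in electronic energy above the separated molecules at B3LYP-D3(BJ)/def2-SVP in the gas phase. Where does the step end? The calculation arrives at a reaction energy of -43.9 kcal/mol in electronic energy between the separate, relaxed molecules of the two sides at ωB97M-V/def2-TZVP//B3LYP-D3(BJ)/def2-SVP in the gas phase.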